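Two bonds have to be made in the step `CC(C)(C)[c:4]1[n:6][n:8][cH:3][n:7][n:2]1.C[C:9]#[CH:1]>>CC(C)(C)[C@:4]12[N:6]=[N:8][C@H:3]([N:7]=[N:2]1)[C:9](C)=[CH:1]2`: C4-C1 and C3-C9. As drawn, no bond breaks outright. The other changes are changes of order. In `CC(C)(C)[c:4]1[n:6][n:8][cH:3][n:7][n:2]1`, C4 carries the tert-butyl group and C3 carries a hydrogen, and these two carbons stand opposite each other in a six-membered ring with four nitrogens. In `[CH:1]#[C:9]C`, C1 is the terminal carbon with its hydrogen, and C9 carries the methyl group. The new bonds therefore join the tert-butyl carbon of the ring to the terminal alkyne carbon, and the hydrogen-bearing carbon of the ring to the methyl-bearing one. The ring bonds C4-N2, C4-N6, N7-C3 and N8-C3 each drop to a single bond, while N2-N7 and N6-N8 each rise to a double bond. C1-C9, triple in `[CH:1]#[C:9]C`, is double in `C[C:9]1=[CH:1][C@:4]2(C(C)(C)C)[N:2]=[N:7][C@H:3]1[N:8]=[N:6]2`, where C1 and C9 bridge C4 and C3 across the ring, which stays closed.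

The step drawn here, read from left to right, is a Diels-Alder reaction of an azine with an alkyne.

The saddle point of this step and the minima on both sides were optimised at B3LYP-D3(BJ)/def2-SVP, and each other level discussed here is a single point on those geometries. How high is the barrier at the level of the geometry? What do the other levels give for this same saddle point, and what for the energy of the whole step? How far does each of those barriers stand from the one at the geometry's own level?

The setting, unless another is named: electronic energy, B3LYP-D3(BJ)/def2-SVP, the gas phase, with a barrier measured from the separated molecules. The level of the geometry gives a barrier of 14.1 kcal/mol at B3LYP-D3(BJ)/def2-SVP in the gas phase, in electronic energy, above the separated molecules. With the functional kept and the basis set changed, the calculation arrives at a barrier of 16.9 kcal/mol at B3LYP-D3(BJ)/def2-TZVP//B3LYP-D3(BJ)/def2-SVP in the gas phase, in electronic energy, above the separated molecules. On that same basis set, a second functional yields a barrier of 17.9 kcal/mol at ωB97M-V/def2-TZVP//B3LYP-D3(BJ)/def2-SVP in the gas phase, in electronic energy, above the separated molecules. A third functional, on the basis set of the geometry's own level, yields a barrier of 17.8 kcal/mol at ωB97X-D/def2-SVP//B3LYP-D3(BJ)/def2-SVP in the gas phase, in electronic energy, above the separated molecules.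

Now the whole step, from the two reactants to the bridged product. The level of the geometry has a reaction energy of -39.8 kcal/mol at B3LYP-D3(BJ)/def2-SVP in the gas phase, in electronic energy, between the separate, relaxed molecules of the two sides. Taking the levels in the same sequence, the next entry is a reaction energy of -34.9 kcal/mol at B3LYP-D3(BJ)/def2-TZVP//B3LYP-D3(BJ)/def2-SVP in the gas phase, in electronic energy, between the separate, relaxed molecules of the two sides. The second functional brings a reaction energy of -39.7 kcal/mol at ωB97M-V/def2-TZVP//B3LYP-D3(BJ)/def2-SVP in the gas phase, in electronic energy, between the separate, relaxed molecules of the two sides. The third functional brings a reaction energy of -42.2 kcal/mol at ωB97X-D/def2-SVP//B3LYP-D3(BJ)/def2-SVP in the gas phase, in electronic energy, between the separate, relaxed molecules of the two sides.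

There remain the shifts of the barrier, level by level. With B3LYP-D3(BJ)/def2-SVP as the reference, B3LYP-D3(BJ)/def2-TZVP//B3LYP-D3(BJ)/def2-SVP gives a barrier, counted from the separated molecules, that is 2.8 kcal/mol higher, in electronic energy in the gas phase. For the second functional, with B3LYP-D3(BJ)/def2-SVP as the reference, ωB97M-V/def2-TZVP//B3LYP-D3(BJ)/def2-SVP gives a barrier, counted from the separated molecules, that is 3.8 kcal/mol higher, in electronic energy in the gas phase. For the third, with B3LYP-D3(BJ)/def2-SVP as the reference, ωB97X-D/def2-SVP//B3LYP-D3(BJ)/def2-SVP gives a barrier, counted from the separated molecules, that is 3.7 kcal/mol higher, in electronic energy in the gas phase.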